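How high is the climb when the ketone `C[C:5](=[O:8])/[CH:7]=[C:2](\[CH3:3])C(F)(F)F` passes a hydrogen from the methyl group on C2 to its own carbonyl oxygen, and which other quantity moves with that climb when the second group on C2 is swapped?

I start with the drawing, as I would with any route I plan. With labels, the trifluoromethyl member runs `C[C:5](=[O:8])/[CH:7]=[C:2](/C(F)(F)F)[CH3:3]>>C/[C:5]([OH:8])=[CH:7]/[C:2](C(F)(F)F)=[CH2:3]`. All six members make the same change. H3 leaves C3 and lands on O8, so H3-O8 forms and H3-C3 breaks in the same step. Nothing comes in from outside and nothing leaves: the hydrogen travels within one molecule.

Now walk along the chain O8, C5, C7, C2, C3. In the ketone the bonds along it run double, single, double, single. In the product the pattern is turned round: C3-C2 rises to a double bond, C2-C7 drops to a single bond, C7-C5 rises to a double bond, and C5-O8 drops to a single bond. The ketone goes in and the enol `[CH2:3]=[C:2](/[CH:7]=[C:5](/C)[OH:8])C(F)(F)F` comes out, with the oxygen now carrying H3.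

What differs from member to member is one group, and it sits on C2, the atom joined to both C3 and C7. C3 is the carbon that gives up H3. C2 itself is three bonds from O8. The reacting atoms carry the same labels in all six; only the neighbour on C2 changes.

As drawn, the six fall into a few groups. Two have a group of carbon and hydrogen alone on C2, with no ring: the isopropyl member `C[C:5](=[O:8])/[CH:7]=[C:2](\[CH3:3])C(C)C` and the ethyl member `CC/[C:2]([CH3:3])=[CH:7]/[C:5](C)=[O:8]`. Two have a benzene ring bonded straight to C2: the phenyl member `C[C:5](=[O:8])/[CH:7]=[C:2](\[CH3:3])c1ccccc1` and the 4-(trifluoromethyl)phenyl member `C[C:5](=[O:8])/[CH:7]=[C:2](\[CH3:3])c1ccc(C(F)(F)F)cc1`. That pair differs at one place, the ring position opposite C2. The trifluoromethyl member also has carbon on C2, but that carbon bears three fluorines. The isopropoxy member `C[C:5](=[O:8])/[CH:7]=[C:2](\[CH3:3])OC(C)C` is the odd one out as drawn: the atom bonded to C2 is oxygen here and carbon in the other five.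

That leaves open questions I would want answered before choosing a substrate. Does the oxygen-linked group stand apart from the five carbon-linked ones? Do the two benzene-ring members land side by side? What does a change at the opposite ring position do to the height of the climb?

Before any number, the ground rules: barriers are counted from the reactant at its lowest located minimum; unless something else is named they are given in electronic energy, in the gas phase, at ωB97M-V/def2-TZVP//B3LYP-D3(BJ)/def2-SVP.

Take the trifluoromethyl and isopropyl members to begin with, where in the calculation the barrier in electronic energy above the reactant at its lowest located minimum at ωB97M-V/def2-TZVP//B3LYP-D3(BJ)/def2-SVP in the gas phase for the trifluoromethyl member, 32.0 kcal/mol, is higher than that for the isopropyl member, 30.2 kcal/mol. Next, one benzene-ring member goes beside the ethyl member: the barrier in electronic energy above the reactant at its lowest located minimum at ωB97M-V/def2-TZVP//B3LYP-D3(BJ)/def2-SVP in the gas phase for the 4-(trifluoromethyl)phenyl member, 28.9 kcal/mol, is lower than that for the ethyl member, 30.5 kcal/mol. The remaining pair brings in the oxygen-linked group: the barrier in electronic energy above the reactant at its lowest located minimum at ωB97M-V/def2-TZVP//B3LYP-D3(BJ)/def2-SVP in the gas phase for the isopropoxy member, 29.3 kcal/mol, and that for the phenyl member, 28.6 kcal/mol, are about the same. Across all six, the calculation finds a range of 3.4 kcal/mol between the lowest and the highest value of the barrier in electronic energy above the reactant at its lowest located minimum at ωB97M-V/def2-TZVP//B3LYP-D3(BJ)/def2-SVP in the gas phase in the series.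

A barrier is one height on the path. The other height is where the path ends, with the enol set against the ketone. The two benzene-ring members come out with a reaction energy of 9.0 kcal/mol in electronic energy between the separate, relaxed molecules of the two sides at ωB97M-V/def2-TZVP//B3LYP-D3(BJ)/def2-SVP in the gas phase for the phenyl member and a reaction energy of 9.1 kcal/mol in electronic energy between the separate, relaxed molecules of the two sides at ωB97M-V/def2-TZVP//B3LYP-D3(BJ)/def2-SVP in the gas phase for the 4-(trifluoromethyl)phenyl member. The two ring-free hydrocarbon groups come with a reaction energy of 10.2 kcal/mol in electronic energy between the separate, relaxed molecules of the two sides at ωB97M-V/def2-TZVP//B3LYP-D3(BJ)/def2-SVP in the gas phase for the isopropyl member and a reaction energy of 11.1 kcal/mol in electronic energy between the separate, relaxed molecules of the two sides at ωB97M-V/def2-TZVP//B3LYP-D3(BJ)/def2-SVP in the gas phase for the ethyl member. The remaining two, one with fluorines and one with oxygen in the group, have a reaction energy of 9.1 kcal/mol in electronic energy between the separate, relaxed molecules of the two sides at ωB97M-V/def2-TZVP//B3LYP-D3(BJ)/def2-SVP in the gas phase for the trifluoromethyl member and a reaction energy of 10.0 kcal/mol in electronic energy between the separate, relaxed molecules of the two sides at ωB97M-V/def2-TZVP//B3LYP-D3(BJ)/def2-SVP in the gas phase for the isopropoxy member.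

Does the reaction energy go along with the barrier here?

Among the six members, in five of the seven pairs that differ in both, the lower barrier in electronic energy above the reactant at its lowest located minimum at ωB97M-V/def2-TZVP//B3LYP-D3(BJ)/def2-SVP in the gas phase goes with the lower reaction energy between the separate, relaxed molecules of the two sides, in the other two with the higher: the two do not go one way together; in three further pairs the barrier differs though the reaction energy does not.

Now to the transition state itself. By bond order is meant the Wiberg bond order in the IAO basis, by charge the IAO charge, at B3LYP-D3(BJ)/def2-SVP.

The hydrogen is what I watch at this point. Where on its way from C3 to O8 does the saddle point catch it? The transition state is central in all six members. For the fluorinated group on C2, on average the two forming and breaking bonds stand at 53% of their change in bond order at the transition state of the trifluoromethyl member, and H3-C3 and H3-O8 are about equally far along at the transition state of the trifluoromethyl member.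

The oxygen-linked group is the one to check against that. Here on average the two forming and breaking bonds stand at 56% of their change in bond order at the transition state of the isopropoxy member, and at the transition state of the isopropoxy member, H3-C3 and H3-O8 are about equally far along. What about the distance from the moving hydrogen to the oxygen? The optimised structures have H3-O8 at 1.22 Å at the transition state of the isopropoxy member, and beside it H3-O8 at 1.24 Å at the transition state of the trifluoromethyl member.

How evenly do all the bonds of the step change? The measure for this comes to a synchronicity of 0.95 at the transition state of the trifluoromethyl member and a synchronicity of 0.97 at the transition state of the isopropoxy member.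

One last look goes to the carbon that gives up the hydrogen, right next to the atom bearing the group that varies. What charge does C3 carry in each member at the saddle point? In rising order of the charge on C3 at the transition state: the isopropoxy member, -0.50 e; the ethyl member, -0.47 e, and the isopropyl member, -0.47 e, and the 4-(trifluoromethyl)phenyl member, -0.46 e, and the phenyl member, -0.46 e, and the trifluoromethyl member, -0.45 e, about the same.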